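The question is what the step `C[C:5](C)=[N+:8](C1CC1)[B-:7](F)(F)[CH2:4][CH:9]=[CH2:2]>>C[C:5](C)([CH2:2][CH:9]=[CH2:4])[N:8](C1CC1)[B:7](F)F` does to its bonds, where its transition state lies and how high its barrier stands.

B7 carries two fluorines and, through C4, the allyl chain, and it is bonded to N8. N8 carries a three-membered carbon ring and is doubly bonded to C5, and C5 carries two methyl groups. The chain ends at C2, a methylene end doubly bonded to C9. B7 bears a formal negative charge and N8 a formal positive one, and the product carries neither.

As drawn, from left to right, this step is a transfer of the allyl group from boron to the imine carbon within the adduct of an allylborane with an imine, over a ring of six, giving an aminoborane.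

C2-C5 forms and C4-B7 breaks. In the same step, C9-C4 rises to a double bond, C2-C9 drops to a single bond and N8-C5 drops to a single bond. This leaves open questions. How long are C2-C5 and C4-B7 at the saddle point? How far has each bond come there? Where between reactant and product does that point lie? How high is the barrier, and where does the step end?

In the calculation, the reacting atoms form a ring of six atoms at the transition state, in a chair shape. The optimised saddle point has C2-C5 at 2.07 Å and C4-B7 at 1.84 Å at the transition state. The breaking bond starts from a C4-B7 distance of 1.63 Å at the reactant end of the path, and the forming bond ends at a C2-C5 distance of 1.56 Å at the product end of the path.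

To measure progress, by bond order is meant the Wiberg bond order in the IAO basis, by charge the IAO charge, at B3LYP-D3(BJ)/def2-SVP. The two bonds in question show C2-C5 with a bond order of 0.45 at the transition state and C4-B7 with a bond order of 0.55. The allyl chain has C9-C4 with a bond order of 1.35 and C2-C9 with a bond order of 1.43. Around the nitrogen stand N8-C5 with a bond order of 1.30 and B7-N8 with a bond order of 0.89. C2-C5 stands at 47% of its change in bond order, and C4-B7 stands at 36% of its change in bond order. On average the two forming and breaking bonds stand at 42% of their change in bond order, with a synchronicity of 0.87 at the transition state.

What charges do the two joining carbons carry? C2 shows -0.34 e on C2 at the reactant end of the path and -0.32 e on C2 at the transition state. C5 shows 0.26 e on C5 at the reactant end of the path and 0.20 e on C5 at the transition state.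

As for its place on the path, the saddle point is central, and along the path the bonds change in one stage.

For the energies, the level is B3LYP-D3(BJ)/def2-TZVP//B3LYP-D3(BJ)/def2-SVP in the gas phase, the energies are given in electronic energy and a barrier is counted from the reactant at its lowest located minimum, unless something else is named. The calculation gives a 12.2 kcal/mol barrier at B3LYP-D3(BJ)/def2-TZVP//B3LYP-D3(BJ)/def2-SVP in the gas phase, in electronic energy, above the reactant at its lowest located minimum. The step ends with a reaction energy of -14.3 kcal/mol at B3LYP-D3(BJ)/def2-TZVP//B3LYP-D3(BJ)/def2-SVP in the gas phase, in electronic energy, between the reactant and the product, each at its lowest located minimum.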